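`CC(C)C/[C:9]([CH2:1]C(C)C)=[O+:7]/[O-:8]`

H1-O8 forms. H1-C1 breaks. The step as drawn is `CC(C)C/[C:9]([CH2:1]C(C)C)=[O+:7]/[O-:8]>>CC(C)C/[C:9](=[CH:1]\C(C)C)[O:7][OH:8]`. The step drawn here, read from left to right, is a 1,4-shift of a hydrogen from the syn alkyl group of a carbonyl oxide to its end oxygen.

Read the left-hand side atom by atom. C9 has three neighbours: C1, an isobutyl group and O7. O7 in turn carries O8, at the end of the chain. O7 bears the formal positive charge and O8 the formal negative one. C1 holds H1 and a second hydrogen, and it carries an isopropyl group.

Now the right-hand side. O8 holds the former H1 and is joined to O7, and neither oxygen bears a formal charge there. C1-C9 rises to a double bond and C9-O7 drops to a single bond. C1 keeps its isopropyl group and its second hydrogen. So H1 leaves one end of the chain C1, C9, O7, O8 for the other end. What is open is where the transition state lies along this transfer, how high it stands and what the step yields in energy.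

H1 is the atom to follow, with its distances to C1 and O8. Bond orders are Wiberg bond orders in the IAO basis. For the energies, unless something else is named, an energy here is an electronic energy at B3LYP-D3(BJ)/def2-SVP in the gas phase, and a barrier is counted from the minimum at the reactant end of the path. As for the course of the transfer of H1, the path runs in one stage. For H1 on the climb, at 24% of the stretch of the path in which the bonds change the electronic energy at B3LYP-D3(BJ)/def2-SVP in the gas phase is 11.9 kcal/mol above the minimum at the reactant end of the path, with H1-O8 at 1.51 Å (bond order 0.23), H1-C1 at 1.23 Å (0.65).

Where does the transition state lie? The transition state lies at 33% of the stretch of the path in which the bonds change. How much of the change in bond order have H1-O8 and H1-C1 made there? The two forming and breaking bonds have made 42% of their change in bond order at the transition state, on average: by that measure (under 40% early, over 60% late) it is central; where it lies on the way, in per cent of the stretch, is another measure.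

How high does the transition state stand? The transfer of H1 from C1 to O8 has a 14.0 kcal/mol barrier in electronic energy above the minimum at the reactant end of the path at B3LYP-D3(BJ)/def2-SVP in the gas phase. Beside it stands a 14.1 kcal/mol barrier in electronic energy above the minimum at the reactant end of the path at ωB97M-V/def2-TZVP//B3LYP-D3(BJ)/def2-SVP in the gas phase.

Where has H1 arrived on the far side of the transition state, with O8 and C1 to either side of it? At 95% of the stretch of the path in which the bonds change the electronic energy at B3LYP-D3(BJ)/def2-SVP in the gas phase is 9.6 kcal/mol below the minimum at the reactant end of the path, with H1-O8 at 0.99 Å (bond order 0.80), H1-C1 at 2.05 Å (0.05). The point at 95% of that stretch is not the path's end: its energy stands 7.9 kcal/mol above the minimum at the product end of the path. The step has a -17.5 kcal/mol reaction energy in electronic energy between the minima at the two ends of the path at B3LYP-D3(BJ)/def2-SVP in the gas phase.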